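Which atoms in the step `C[C:8](O)([OH:3])[C:4](C)(C)[O:2]O>>C[C:8](O)([O:2]O)[C:4](C)(C)[OH:3]` exchange their bonds, and what does each of them bear? The ring of atoms in which the bonds change holds C8, O3, C4 and O2, four atoms at the saddle point, taken in that order round it. In this step two carbon-oxygen bonds form and two carbon-oxygen bonds break; the steps of its class, steps that start from one molecule, taken from two public data sets and computed anew, all share this pattern of bonds between the same elements. The class takes in which changing bonds share an atom and leaves out all else in a structure; in size the members go up to 9 non-hydrogen atoms.

The reactant is one open-chain molecule with no formal charge: a geminal diol carbon, C8, bonded to a tertiary hydroperoxide carbon, C4. C8 carries a methyl group, an unlabelled hydroxyl group and the hydroxyl group whose oxygen is O3. C4 carries two methyl groups and the hydroperoxy group, bonded through O2, whose outer oxygen bears the hydrogen. Neither C8 nor C4 bears a hydrogen. On the breaking side, C8-O3 breaks and C4-O2 breaks. On the forming side, C8-O2 forms and C4-O3 forms. In the product, C8 now bears the hydroperoxy group through O2, beside its methyl group and its remaining hydroxyl group, and C4 bears the hydroxyl group of O3, beside its two methyl groups.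

One level throughout, B3LYP-D3(BJ)/def2-SVP, gas phase, geometries and harmonic frequencies included; in this class one molecule passes through the saddle point; each barrier is taken from the minimum at the reactant end of the path. No vibration is ever at rest; what all of them keep at absolute zero is the zero-point energy, and its change enters the barrier. In electronic energy the barrier is 67.7 kcal/mol, with zero-point energy 64.5 kcal/mol: this step's correction comes to -3.2 kcal/mol. 127 steps of the class are counted: their median correction is -3.4 kcal/mol, and four of five run from -4.2 kcal/mol to -2.8 kcal/mol; this step's correction lies inside that range. A margin of 0.8 kcal/mol around the electronic barrier less 3.4 kcal/mol took in at least four in five of these steps: keep it for a further step. For this step the median correction gives 64.3 kcal/mol, the computed barrier 64.5 kcal/mol: a gap of 0.2 kcal/mol, inside the margin.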